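In `C[CH:5]1C[N:2]=[CH:8][O:1]1>>C[CH:5]1C[N:2]1[CH:8]=[O:1]`, C5 carries a methyl group and one hydrogen, C8 carries one hydrogen, and N2 has a ring methylene as its neighbour and bears no hydrogen.

Sorted by what happens to the bonds, this step stands with steps that start from one molecule, from two public data sets, recomputed alike, in which likewise a carbon-nitrogen bond forms, a carbon-oxygen bond breaks, a carbon-oxygen single bond becomes a double bond and a carbon-nitrogen double bond becomes a single bond. The class takes in which changing bonds share an atom and leaves out all else in a structure; in size the members go up to 9 non-hydrogen atoms.

The reactant is a neutral five-membered ring of three carbons, one nitrogen and one oxygen. Going round it: C5 is bonded to O1 and to the ring methylene, the methylene to N2, N2 by a double bond to C8, and C8 by a single bond to O1, which closes the ring at C5. C8 sits between the nitrogen and the oxygen of the ring, with its double bond toward N2. C5 is a saturated carbon with O1 as its one bond to a heteroatom. The changes all lie among C5, O1, C8 and N2. C5-O1 breaks and C5-N2 forms. At C8, C8-O1 rises to a double bond and C8-N2 drops to a single bond. At the saddle point the reacting atoms form a ring of four atoms: C5, N2, C8 and O1.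

The product is an aziridine, with a new three-membered ring made of C5, the methylene and N2. N2 now bears a formyl group, with C8 as its carbon and O1 as its carbonyl oxygen.

Gas phase, electronic energies, barriers from the minimum at the reactant end of the path; the geometries come from B3LYP-D3(BJ)/def2-SVP.

Between M06-2X/def2-TZVP and ωB97M-V/def2-TZVP this step's barrier moves by -1.8 kcal/mol: from 60.4 kcal/mol to 58.6 kcal/mol. Over 50 steps of the class, computed alike, that change has a median of -2.9 kcal/mol; its middle eight tenths run from -4.6 kcal/mol to -2.2 kcal/mol: this step lies over the upper end of that span. For a next step of this class computed alike, add the class's median to its barrier at M06-2X/def2-TZVP and allow 1.7 kcal/mol either way for the barrier at ωB97M-V/def2-TZVP: of the steps counted, eight of ten or more bear that out. This step's own barriers, 60.4 kcal/mol at M06-2X/def2-TZVP and 58.6 kcal/mol at ωB97M-V/def2-TZVP, differ by 1.8 kcal/mol; once the median is added the distance is 1.1 kcal/mol (the sum: 57.5 kcal/mol): within the allowance; the allowance is the longer of the span's two sides from the median, so a step beyond the end nearer the median can still lie within the allowance. This step belongs to the 50 steps counted.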